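Let us start with what the forecaster had in front of it: the structures, the bonds that change, the level, the medium and the question asked, with every computed number kept from it. We put the same step on our board: `C[S:9]CC1OCCO1.COC(=O)[CH2:3][Cl:7]>>COC(=O)[CH2:3][S@+:9](C)CC1OCCO1.[Cl-:7]`.

As drawn, from left to right, this step is a bimolecular alkylation of a sulfide by an alkyl halide to a sulfonium salt.

Partner A is `C[S:9]CC1OCCO1`, which bears S9, and partner B is `COC(=O)[CH2:3][Cl:7]`, which bears C3 and Cl7.

Let us read the drawing slowly. S9 carries a methyl group and a methylene group, and that methylene is joined to a ring with two oxygens. C3 is a methylene carbon joined to Cl7 and to the carbonyl carbon of the ester group. As drawn, S9-C3 forms, C3-Cl7 breaks, and the neutral pair becomes a sulfonium cation and a chloride anion.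

Now we follow the forecaster. The forecaster reasoned that the ester group beside C3 would make this carbon a much better target than a simple alkyl chloride. It thought the sulfide would attack as a moderately good soft nucleophile. It also thought the ring would temper the sulfur only slightly. The forecaster reasoned that S9-C3 would be long at the transition state because sulfur forms long bonds. It expected C3-Cl7 to be clearly stretched there. The forecaster pictured a central transition state for a neutral nucleophile attacking a carbon-chlorine bond. The forecaster reasoned that the free-energy barrier would include the cost of bringing two molecules together, and it guessed a single figure for that barrier.

Turning to the calculation, the path has a single stage. We take the new bond at the board first. The optimised saddle point has S9-C3 measuring 2.44 Å at the transition state, against S9-C3 measuring 1.83 Å at the product end of the path. The blind forecast of 2.40 Å for S9-C3 at the transition state is 0.04 Å shorter than the calculated value and counts as a hit.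

Now for the bond that breaks. The path begins with C3-Cl7 measuring 1.83 Å at the reactant end of the path, and the saddle point then has C3-Cl7 measuring 2.36 Å at the transition state. The forecast of 2.30 Å for C3-Cl7 is 0.06 Å shorter than the calculated value and counts as a hit.

We need a word on terms here: by bond order is meant the Wiberg bond order in the IAO basis, by charge the IAO charge, at B3LYP-D3(BJ)/ma-def2-SVP (with p functions on hydrogen). At the saddle point we find S9-C3 with a bond order of 0.41 at the transition state and C3-Cl7 with a bond order of 0.43. Put on a scale of progress, S9-C3 stands at 42% of its change in bond order, and C3-Cl7 stands at 56% of its change in bond order. The two forming and breaking bonds have made 49% of their change in bond order on average. The blind forecast that the transition state would be central holds: the saddle point is central.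

Let us write the charges beside those bond orders, each atom in the reactant and at the saddle point. On the sulfur we have a charge of 0.06 e on S9 at the reactant end of the path and a charge of 0.33 e on S9 at the transition state. On the chlorine we have a charge of -0.13 e on Cl7 at the reactant end of the path and a charge of -0.60 e on Cl7 at the transition state. Counted by whole partners, partner A has given up 0.40 e of charge at the transition state, and partner B has taken up 0.40 e of charge at the transition state.

The frontier orbitals of the separate partners go up next. We write down the HOMO of partner A at -6.3 eV at B3LYP-D3(BJ)/ma-def2-SVP (with p functions on hydrogen) and the LUMO of partner B at -0.5 eV at B3LYP-D3(BJ)/ma-def2-SVP (with p functions on hydrogen). The gap from the HOMO of partner A to the LUMO of partner B at B3LYP-D3(BJ)/ma-def2-SVP (with p functions on hydrogen), 5.8 eV, is smaller than the gap from the HOMO of partner B to the LUMO of partner A at B3LYP-D3(BJ)/ma-def2-SVP (with p functions on hydrogen), 8.4 eV.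

Energies now, with the convention stated once: barriers are counted from the separated molecules; unless something else is named they are given in free energy (harmonic, 1 atm), in a conductor-like polarizable continuum model of acetonitrile, at ωB97M-V/def2-TZVP//B3LYP-D3(BJ)/ma-def2-SVP (with p functions on hydrogen); the geometries were optimised in that medium too. We can split the electronic climb into the work on each partner and the attraction between them. The 0.6 kcal/mol of electronic energy to distort partner A, the 27.6 kcal/mol of electronic energy to distort partner B and the electronic interaction energy of -18.2 kcal/mol between them add up to the barrier of 10.0 kcal/mol in electronic energy above the separated molecules at B3LYP-D3(BJ)/ma-def2-SVP (with p functions on hydrogen) in a conductor-like polarizable continuum model of acetonitrile.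

Next we ask what the continuum does to that climb. Going from the gas phase to a conductor-like polarizable continuum model of acetonitrile at B3LYP-D3(BJ)/ma-def2-SVP (with p functions on hydrogen), both on the geometries optimised in a conductor-like polarizable continuum model of acetonitrile, in electronic energy, lowers the barrier, counted from the separated molecules, by 8.0 kcal/mol.

Between the two ends of the step, the calculation has a 7.3 kcal/mol reaction energy in free energy (harmonic, 1 atm) between the separate, relaxed molecules of the two sides at ωB97M-V/def2-TZVP//B3LYP-D3(BJ)/ma-def2-SVP (with p functions on hydrogen) in a conductor-like polarizable continuum model of acetonitrile.

That leaves the free-energy climb itself, across the functionals on our board. The barrier in free energy (harmonic, 1 atm) above the separated molecules in a conductor-like polarizable continuum model of acetonitrile, always with the saddle point and the minima on both sides as optimised at B3LYP-D3(BJ)/ma-def2-SVP (with p functions on hydrogen), comes to 22.9 kcal/mol at B3LYP-D3(BJ)/ma-def2-SVP (with p functions on hydrogen), 24.7 kcal/mol at B3LYP-D3(BJ)/def2-TZVP, 32.9 kcal/mol at M06-2X/def2-TZVP, 28.6 kcal/mol at PBE0-D3(BJ)/def2-TZVP and 32.8 kcal/mol at ωB97M-V/def2-TZVP. The blind forecast of 22.0 kcal/mol for the barrier in free energy (harmonic, 1 atm) above the separated molecules at ωB97M-V/def2-TZVP//B3LYP-D3(BJ)/ma-def2-SVP (with p functions on hydrogen) in a conductor-like polarizable continuum model of acetonitrile lies 10.8 kcal/mol under the calculated value.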